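Begin at the reactant end of the path, with the drawing alone, where every bond is still as written: `CCCc1cccc[c:7]1-[c:9]1[n:4][o:1][c:5](=O)[o:2]1>>CCCc1cccc[c:7]1[N:4]=[C:9]=[O:2].O=[C:5]=[O:1]`. As drawn, from left to right, this step is a loss of carbon dioxide from a dioxazolone to an isocyanate (the Lossen type). Check the drawing atom by atom. The ring of the reactant has five members: C9, N4, O1, C5 and O2, with a carbonyl oxygen on C5. Outside the ring, C9 carries the benzene ring through C7, and a propyl group stands on the ring carbon next to C7. Now the products. In `CCCc1cccc[c:7]1[N:4]=[C:9]=[O:2]` the chain runs C7, N4, C9, O2, and C5 has gone off with O1 as `O=[C:5]=[O:1]`. O2 keeps C9 as its neighbour on both sides, and O1 keeps C5. So one bond forms, C7-N4, and three break: C7-C9, N4-O1 and C5-O2. In the drawn products C9-O2 rises to a double bond, and O1-C5 rises to a double bond. That much can be counted from the structures. The rest has to come from the calculation, and its terms have to be stated.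

How far a bond has changed needs a yardstick: by bond order is meant the Wiberg bond order in the IAO basis, by charge the IAO charge. An energy needs one too: unless something else is named, an energy here is an electronic energy at B3LYP-D3(BJ)/def2-SVP in the gas phase, and a barrier is counted from the minimum at the reactant end of the path.

Where on the path does the transition state lie? The transition state lies at 32% of the stretch of the path in which the bonds change, and judged by how far the bond changes have come, the transition state is central. What do C7, N4, O1, C5 and O2 show there? At 32% of the stretch of the path in which the bonds change the electronic energy at B3LYP-D3(BJ)/def2-SVP in the gas phase is 37.3 kcal/mol above the minimum at the reactant end of the path, with C7-N4 at 2.14 Å (bond order 0.19), C7-C9 at 1.53 Å (0.85), N4-O1 at 1.95 Å (0.35), C5-O2 at 2.03 Å (0.25). And what does that saddle point cost? The calculation gives a barrier in electronic energy above the minimum at the reactant end of the path at B3LYP-D3(BJ)/def2-SVP in the gas phase that comes to 37.3 kcal/mol. Beside it stands a barrier in electronic energy above the minimum at the reactant end of the path at ωB97M-V/def2-TZVP//B3LYP-D3(BJ)/def2-SVP in the gas phase that comes to 40.7 kcal/mol.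

Four bonds are on the list, and a sceptic asks about their timing. Do they change together, or one after the other? Along the path N4-O1 changes before C7-N4, and along the path N4-O1 changes before C7-C9. For the ring bond at O2, along the path C7-N4 lags behind C5-O2, and along the path C5-O2 changes before C7-C9. And the two bonds at C7, where is each of them half changed? C7-N4 is half changed at 55% of the stretch of the path in which the bonds change, and C7-C9 is half changed at 57% of that stretch. The path has a single stage.

Has C7 really gone over to N4, and has it really let go of C9? At 98% of the stretch of the path in which the bonds change the electronic energy at B3LYP-D3(BJ)/def2-SVP in the gas phase is 21.2 kcal/mol below the minimum at the reactant end of the path, with C7-N4 at 1.45 Å (bond order 0.92), C7-C9 at 2.07 Å (0.08), N4-O1 at 2.77 Å (0.00), C5-O2 at 2.56 Å (0.01). The point at 98% of that stretch is not the path's end: its energy stands 27.4 kcal/mol above the minimum at the product end of the path. The step has a reaction energy of -48.6 kcal/mol in electronic energy between the minima at the two ends of the path at B3LYP-D3(BJ)/def2-SVP in the gas phase.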